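Two bonds have to change in `CC[N:9](/[CH:8]=[N:2]/CC(C)C)[C:4](C)=O>>CC/[N:9]=[CH:8]/[N:2](CC(C)C)[C:4](C)=O`: C4-N2 has to be made and C4-N9 has to be broken. As drawn, from left to right, this step is a 1,3-shift of an acyl group between the two nitrogens of an amidine. The reactant `CC[N:9](/[CH:8]=[N:2]/CC(C)C)[C:4](C)=O` has three groups on N9: an ethyl group, the acetyl group attached through its carbonyl carbon C4, and the amidine carbon C8. C4 carries a methyl group and a doubly bonded oxygen. C8 carries one hydrogen, a single bond to N9 and a double bond to N2. N2 has one further substituent, an isobutyl group, and in the reactant it has no bond to C4. Read along the drawing, the four reacting atoms make a chain: C4, N9, C8, N2, with the acetyl carbon at one end and its new nitrogen partner at the other. Inside that chain, N9-C8 rises to a double bond and C8-N2 drops to a single bond. In the product `CC/[N:9]=[CH:8]/[N:2](CC(C)C)[C:4](C)=O`, N2 now bears the acetyl group, and N9 now bears the ethyl group and nothing else beside C8. Harmonic frequencies, geometries and energies all come from B3LYP-D3(BJ)/def2-SVP; an ideal gas, 1 atm, 298.15 K; both barriers are heights above the reactant at its lowest located minimum; throughout this class one molecule passes through the saddle point. From electronic to Gibbs free energy a barrier adds three changes: zero-point energy, thermal enthalpy, and entropy times minus the temperature. On this step a correction of -1.2 kcal/mol links the electronic barrier, 38.9 kcal/mol, to the barrier in free energy, 37.7 kcal/mol. The corrections of 86 counted steps of the class have a median of -1.4 kcal/mol; four fifths lie from -2.3 kcal/mol to -0.7 kcal/mol; the step told here lies inside that range. On a further step of the class take 1.4 kcal/mol off the electronic barrier and keep a margin of 0.9 kcal/mol: that held in at least four of five counted steps. Applied here the rule yields 37.5 kcal/mol, the calculation 37.7 kcal/mol; that leaves 0.2 kcal/mol, which is inside the margin.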